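Start with what sits on the reacting atoms. In `COC(=O)C[N+:6](=[CH2:3])[O-:9]`, N6 carries a formal positive charge and O9 a formal negative one; C3 is a methylene end, double-bonded to N6, and the third group on N6 is a methylene that leads to the ester group. In `Fc1cccc([C:4]#[CH:5])c1`, C4 carries the benzene ring with its fluorine, and C5, the other end of the triple bond, carries one hydrogen. Now put both sides of the step in front of you: `COC(=O)C[N+:6](=[CH2:3])[O-:9].Fc1cccc([C:4]#[CH:5])c1>>COC(=O)C[N:6]1[CH2:3][C:4](c2cccc(F)c2)=[CH:5][O:9]1`.

As drawn, from left to right, this step is a 1,3-dipolar cycloaddition of a nitrone to an alkyne.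

What must change? Two bonds form, C3-C4 and O9-C5. C3-N6 drops to a single bond, and C4-C5 drops from a triple to a double bond. Walk round the product and you find a five-membered ring of N6, C3, C4, C5 and O9.

The saddle point and the minima on both sides were optimised at B3LYP-D3(BJ)/def2-SVP, and every other level you meet here is a single point on those geometries. Two questions are open. How high is the barrier at the geometry's own level? And how far does that number differ from level to level?

What follows is electronic energy at B3LYP-D3(BJ)/def2-SVP in the gas phase, with each barrier counted from the separated molecules, wherever nothing else is named. The step has a 4.7 kcal/mol barrier in electronic energy above the separated molecules at B3LYP-D3(BJ)/def2-SVP in the gas phase. Between its two sides stands a -54.9 kcal/mol reaction energy in electronic energy between the separate, relaxed molecules of the two sides at B3LYP-D3(BJ)/def2-SVP in the gas phase.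

Take B3LYP/6-31G(d) next. What comes out for the barrier? The step has a 13.5 kcal/mol barrier in electronic energy above the separated molecules at B3LYP/6-31G(d)//B3LYP-D3(BJ)/def2-SVP in the gas phase. Its two sides are separated by a -47.4 kcal/mol reaction energy in electronic energy between the separate, relaxed molecules of the two sides at B3LYP/6-31G(d)//B3LYP-D3(BJ)/def2-SVP in the gas phase. Set against B3LYP-D3(BJ)/def2-SVP, B3LYP/6-31G(d)//B3LYP-D3(BJ)/def2-SVP raises the barrier, counted from the separated molecules, by 8.8 kcal/mol; both barriers are in electronic energy in the gas phase.

Now for another functional, with one basis set after the other. What does ωB97X-D/def2-SVP give you? The answer is a 7.6 kcal/mol barrier in electronic energy above the separated molecules at ωB97X-D/def2-SVP//B3LYP-D3(BJ)/def2-SVP in the gas phase. For the whole step you get a -59.5 kcal/mol reaction energy in electronic energy between the separate, relaxed molecules of the two sides at ωB97X-D/def2-SVP//B3LYP-D3(BJ)/def2-SVP in the gas phase. Set against B3LYP-D3(BJ)/def2-SVP, ωB97X-D/def2-SVP//B3LYP-D3(BJ)/def2-SVP raises the barrier, counted from the separated molecules, by 2.9 kcal/mol; both barriers are in electronic energy in the gas phase.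

And with ωB97X-D/6-311+G(d,p)? You now read an 11.2 kcal/mol barrier in electronic energy above the separated molecules at ωB97X-D/6-311+G(d,p)//B3LYP-D3(BJ)/def2-SVP in the gas phase. The two sides stand apart by a -52.7 kcal/mol reaction energy in electronic energy between the separate, relaxed molecules of the two sides at ωB97X-D/6-311+G(d,p)//B3LYP-D3(BJ)/def2-SVP in the gas phase. Set against B3LYP-D3(BJ)/def2-SVP, ωB97X-D/6-311+G(d,p)//B3LYP-D3(BJ)/def2-SVP raises the barrier, counted from the separated molecules, by 6.5 kcal/mol; both barriers are in electronic energy in the gas phase.

One level remains, ωB97M-V/def2-TZVP. What does the step look like there? It has a 10.6 kcal/mol barrier in electronic energy above the separated molecules at ωB97M-V/def2-TZVP//B3LYP-D3(BJ)/def2-SVP in the gas phase. Across the whole step you find a -53.9 kcal/mol reaction energy in electronic energy between the separate, relaxed molecules of the two sides at ωB97M-V/def2-TZVP//B3LYP-D3(BJ)/def2-SVP in the gas phase. Set against B3LYP-D3(BJ)/def2-SVP, ωB97M-V/def2-TZVP//B3LYP-D3(BJ)/def2-SVP raises the barrier, counted from the separated molecules, by 5.9 kcal/mol; both barriers are in electronic energy in the gas phase.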